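Start with the groups on the reacting atoms. In `N#C[C:4]#[N+:1][O-:3]` the carbon C4 carries a cyano group and is tied to N1, which bears a formal positive charge; O3 at the end of the chain bears the negative one. In `COC(=O)[C:9](Cl)=[CH2:2]` the alkene carbon C9 holds both a chlorine and a methyl ester group, while C2 is a plain methylene end.

The product `COC(=O)[C@:9]1(Cl)[O:3][N:1]=[C:4](C#N)[CH2:2]1` tells what has to happen. C4-C2 forms and O3-C9 forms, so the oxygen ends up on the carbon with chlorine and ester, and the cyano-bearing carbon joins the methylene end. C2-C9 drops to a single bond, and C4-N1 drops from a triple to a double bond. At the saddle point the reacting atoms form a ring of five atoms, and the ester carbonyl group is s-cis to the reacting C2-C9 double bond.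

The saddle point and the minima on both sides were optimised at B3LYP-D3(BJ)/def2-SVP; every other level named below is a single point on those structures. How high is the barrier, and how does that number depend on the level named beside it? A word on conventions before any energy: barriers are counted from the separated molecules; unless something else is named they are given in electronic energy, in the gas phase, at B3LYP-D3(BJ)/def2-SVP.

The shifts come before the barriers, taking the related levels one after another. With the other small basis set, going from B3LYP-D3(BJ)/def2-SVP to B3LYP/6-31G(d)//B3LYP-D3(BJ)/def2-SVP, in electronic energy in the gas phase, raises the barrier, counted from the separated molecules, by 4.9 kcal/mol (this shift includes the effect of dropping the dispersion correction). Next, going from B3LYP-D3(BJ)/def2-SVP to B3LYP-D3(BJ)/6-31G(d)//B3LYP-D3(BJ)/def2-SVP, in electronic energy in the gas phase, lowers the barrier, counted from the separated molecules, by 1.5 kcal/mol. Then, going from B3LYP-D3(BJ)/def2-SVP to B3LYP-D3(BJ)/def2-TZVP//B3LYP-D3(BJ)/def2-SVP, in electronic energy in the gas phase, raises the barrier, counted from the separated molecules, by 1.9 kcal/mol. Finally, going from B3LYP-D3(BJ)/def2-SVP to ωB97X-D/def2-SVP//B3LYP-D3(BJ)/def2-SVP, in electronic energy in the gas phase, raises the barrier, counted from the separated molecules, by 4.1 kcal/mol.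

Now the barriers themselves: with the saddle point and the minima on both sides kept as optimised at B3LYP-D3(BJ)/def2-SVP, the barrier in electronic energy above the separated molecules in the gas phase comes to 7.8 kcal/mol at B3LYP-D3(BJ)/def2-SVP, 12.7 kcal/mol at B3LYP/6-31G(d), 6.3 kcal/mol at B3LYP-D3(BJ)/6-31G(d), 9.7 kcal/mol at B3LYP-D3(BJ)/def2-TZVP and 11.8 kcal/mol at ωB97X-D/def2-SVP.

What does ring closure pay back? At the geometry's own level the calculation finds a reaction energy of -40.0 kcal/mol in electronic energy between the separate, relaxed molecules of the two sides at B3LYP-D3(BJ)/def2-SVP in the gas phase. The same order of levels then brings a reaction energy of -38.5 kcal/mol in electronic energy between the separate, relaxed molecules of the two sides at B3LYP/6-31G(d)//B3LYP-D3(BJ)/def2-SVP in the gas phase. After that stands a reaction energy of -44.3 kcal/mol in electronic energy between the separate, relaxed molecules of the two sides at B3LYP-D3(BJ)/6-31G(d)//B3LYP-D3(BJ)/def2-SVP in the gas phase. The next entry is a reaction energy of -37.2 kcal/mol in electronic energy between the separate, relaxed molecules of the two sides at B3LYP-D3(BJ)/def2-TZVP//B3LYP-D3(BJ)/def2-SVP in the gas phase. The series closes with a reaction energy of -47.5 kcal/mol in electronic energy between the separate, relaxed molecules of the two sides at ωB97X-D/def2-SVP//B3LYP-D3(BJ)/def2-SVP in the gas phase. Outside that comparison, ωB97M-V/def2-TZVP, which benchmarks usually find more accurate, gives this step a reaction energy of -50.7 kcal/mol on the same geometries. ωB97M-V/def2-TZVP also gives this step a barrier of 11.7 kcal/mol, though it may overshoot there.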